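`C/[N:7]=[C:1](N)/[C:2](O)=[CH:3]\C`

Ring of four reacting atoms at the saddle point, where all the bonds change: N7, C1, C2 and C3, in the step `C/[N:7]=[C:1](N)/[C:2](O)=[CH:3]\C>>C[N:7]1[C:1](N)=[C:2](O)[C@@H:3]1C`.

The class of this step gathers steps that start from one molecule, drawn from a public data set and recomputed at one level, in each of which, as here, a carbon-nitrogen bond forms, a carbon-carbon single bond becomes a double bond, a carbon-carbon double bond becomes a single bond and a carbon-nitrogen double bond becomes a single bond. Of a structure only the changing bonds, and which of them have an atom in common, decide on membership; 9 non-hydrogen atoms is the largest member's size.

The reactant is an open chain, and these four atoms are its backbone, with N7 and C3 at the ends and C1 and C2 in the middle. N7 carries a methyl group and a double bond to C1. C1 carries an amino group and a single bond to C2. C2 carries a hydroxyl group and a double bond to C3. C3 carries one hydrogen and a methyl group. The two double bonds stand on either side of the C1-C2 link.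

In the step, C3-N7 forms and joins the two ends of the chain. C2-C3 drops to a single bond, C1-N7 drops to a single bond, and C1-C2 rises to a double bond. New in the product is a closed ring, with N7 bearing three single bonds, to its methyl group, C1 and C3, and C3 now a stereocentre with four different neighbours: hydrogen, the methyl group, N7 and C2.

In this class one molecule passes through the saddle point; its barriers here are measured from the minimum at the reactant end of the path, at B3LYP-D3(BJ)/def2-SVP, gas phase, on that level's own geometries and harmonic frequencies. No vibration is ever at rest; what all of them keep at absolute zero is the zero-point energy, and its change enters the barrier. With zero-point energy the barrier of this step reads 53.5 kcal/mol, in electronic energy 54.6 kcal/mol: they differ by the correction, -1.1 kcal/mol. 212 of this class's steps give a median correction of -1.3 kcal/mol; their middle four fifths span -2.0 kcal/mol to -0.8 kcal/mol; the step told here lies inside that range. For a further step of the class: its electronic barrier less 1.3 kcal/mol, margin 0.7 kcal/mol: enough in at least four of five counted steps. 54.6 kcal/mol less 1.3 kcal/mol leaves 53.3 kcal/mol; computed: 53.5 kcal/mol; the gap, 0.2 kcal/mol, lies inside the margin.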